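In `O=[C:7]=[C:5](Cl)Cl.C[C:4]#[C:9]CC#N>>C[C:4]1=[C:9](CC#N)[C:7](=O)[C:5]1(Cl)Cl` two bonds have to form, C5-C4 and C7-C9. C5-C7, drawn double on the left, drops to a single bond. C9-C4 is drawn triple on the left and double on the right. C4 keeps its methyl group, C9 its cyanomethyl group, C5 its two chlorine atoms and C7 its oxygen atom. The product is a ring of four carbon atoms. As drawn, from left to right, this step is a [2+2] cycloaddition of a ketene with an alkyne to a cyclobutenone.

How high is the saddle point between these two ends? Which kind of energy does that height belong to, and from which zero is it counted?

A convention comes in here: unless something else is named, barriers are counted from the separated molecules and given in electronic energy, in the gas phase, at ωB97M-V/def2-TZVP//B3LYP-D3(BJ)/def2-SVP. On that footing the step has a 13.4 kcal/mol barrier above the separated molecules, in electronic energy at ωB97M-V/def2-TZVP//B3LYP-D3(BJ)/def2-SVP in the gas phase. The bare electronic energy is the bottom rung of a ladder of energy kinds. The next rung is zero-point energy, where the step has a 13.6 kcal/mol barrier above the separated molecules, in electronic energy with zero-point energy at ωB97M-V/def2-TZVP//B3LYP-D3(BJ)/def2-SVP in the gas phase. The barrier, counted from the separated molecules, moves by 0.2 kcal/mol when electronic energy with zero-point energy takes the place of electronic energy at B3LYP-D3(BJ)/def2-SVP in the gas phase: the two values count as about the same.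

The enthalpy of activation is the enthalpy difference between the transition state and the reactants at a given temperature. On this rung the calculation gives a 13.3 kcal/mol barrier above the separated molecules, in enthalpy at ωB97M-V/def2-TZVP//B3LYP-D3(BJ)/def2-SVP in the gas phase. The barrier, counted from the separated molecules, moves by 0.1 kcal/mol when enthalpy takes the place of electronic energy at B3LYP-D3(BJ)/def2-SVP in the gas phase: the two values count as about the same.

Free energy comes next, and the harmonic treatment gives the step a 26.1 kcal/mol barrier above the separated molecules, in free energy (harmonic, 1 atm) at ωB97M-V/def2-TZVP//B3LYP-D3(BJ)/def2-SVP in the gas phase. The barrier, counted from the separated molecules, rises by 12.7 kcal/mol when free energy (harmonic, 1 atm) takes the place of electronic energy at B3LYP-D3(BJ)/def2-SVP in the gas phase. Two choices remain inside free energy: the treatment of low modes and the standard state. With low modes after Grimme the saddle point carries a 26.9 kcal/mol barrier above the separated molecules, in free energy (low modes after Grimme, 1 atm) at ωB97M-V/def2-TZVP//B3LYP-D3(BJ)/def2-SVP in the gas phase. The standard state is the remaining choice. In the harmonic treatment it leads to a 24.2 kcal/mol barrier above the separated molecules, in free energy (harmonic, 1 M) at ωB97M-V/def2-TZVP//B3LYP-D3(BJ)/def2-SVP in the gas phase, and with low modes after Grimme to a 25.0 kcal/mol barrier above the separated molecules, in free energy (low modes after Grimme, 1 M) at ωB97M-V/def2-TZVP//B3LYP-D3(BJ)/def2-SVP in the gas phase.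

All of these counts start from the separated molecules. The two partners also form a complex, the minimum at the reactant end of the path, and that minimum is a starting point of its own. From it the step has a 17.5 kcal/mol barrier above the complex of the two partners, in electronic energy at ωB97M-V/def2-TZVP//B3LYP-D3(BJ)/def2-SVP in the gas phase. Enthalpy from this zero stands at a 16.1 kcal/mol barrier above the complex of the two partners, in enthalpy at ωB97M-V/def2-TZVP//B3LYP-D3(BJ)/def2-SVP in the gas phase. In free energy from this zero, with low modes after Grimme, the saddle point carries an 18.8 kcal/mol barrier above the complex of the two partners, in free energy (low modes after Grimme, 1 M) at ωB97M-V/def2-TZVP//B3LYP-D3(BJ)/def2-SVP in the gas phase.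

How far apart do the two zeros lie? Counted from the complex of the two partners the barrier in electronic energy at B3LYP-D3(BJ)/def2-SVP in the gas phase is 6.9 kcal/mol higher than counted from the separated molecules. Keep basis-set superposition in mind: with a double-zeta basis, partners that sit close use each other's basis functions, so the complex and the saddle point both come out a few kcal/mol too low relative to the separated molecules.

Where does the step lead? The step has a reaction energy of -55.0 kcal/mol between the minima at the two ends of the path, in electronic energy at B3LYP-D3(BJ)/def2-SVP in the gas phase. The path has a reaction energy of -55.1 kcal/mol between the minima at the two ends of the path, in electronic energy at ωB97M-V/def2-TZVP//B3LYP-D3(BJ)/def2-SVP in the gas phase.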